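`[BH3-:3][NH3+:1].CC[N:9]=[C:2](C)C`

Student: Where does the transition state of this step lie, and how do the bonds change along the path?

Tutor: Start with the bonds that have to be made and broken: H1-N9 and H3-C2 form, while H1-N1 and B3-H3 break. The step as drawn is `[BH3-:3][NH3+:1].CC[N:9]=[C:2](C)C>>[BH2:3][NH2:1].CC[NH:9][CH:2](C)C`. The step drawn here, read from left to right, is a transfer of two hydrogens from an amine borane to an imine.

Read the left side atom by atom. In the boron compound, B3 is bonded to N1, H1 stands on N1 and H3 stands on B3. Each of these two atoms carries three hydrogens, and the formal charges are minus on B3 and plus on N1. In the other molecule, N9 carries an ethyl group and is joined by a double bond to C2, which carries two methyl groups. On the right side, the former H1 stands on N9 and the former H3 stands on C2, and C2-N9 drops to a single bond. So H1 travels from one nitrogen to the other, and H3 travels from boron to carbon. B3 and N1 stay bonded to each other, each with two hydrogens, and the formal charges are gone.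

Energies and bond orders come in from here on. Energies are given in electronic energy at B3LYP-D3(BJ)/def2-SVP in the gas phase, unless something else is named, and a barrier is counted from the complex of the two partners. Also, bond orders are Wiberg bond orders in the IAO basis.

Turn to H1 and H3 in the computed path: at 4% of the stretch of the path in which the bonds change the electronic energy at B3LYP-D3(BJ)/def2-SVP in the gas phase is 8.8 kcal/mol above the complex of the two partners, with H1-N9 at 1.63 Å (bond order 0.17), H3-C2 at 2.10 Å (0.04), H1-N1 at 1.06 Å (0.73), B3-H3 at 1.22 Å (0.93).

Where does the transition state lie? The transition state lies at 32% of the stretch of the path in which the bonds change.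

How high is that saddle point? The calculation finds a barrier of 18.3 kcal/mol in electronic energy above the complex of the two partners at B3LYP-D3(BJ)/def2-SVP in the gas phase. Beside it stands a barrier of 22.2 kcal/mol in electronic energy above the complex of the two partners at ωB97M-V/def2-TZVP//B3LYP-D3(BJ)/def2-SVP in the gas phase.

How far have the bonds changed there? The four forming and breaking bonds have made 37% of their change in bond order at the transition state, on average: by that measure (under 40% early, over 60% late) it is early; where it lies on the way, in per cent of the stretch, is another measure.

Which of the two new bonds, H1-N9 or H3-C2, has come further at that saddle point? At the transition state, H1-N9 is further along than H3-C2.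

And of the two breaking bonds, H1-N1 and B3-H3, which has come further? At the transition state, B3-H3 is less advanced than H1-N1.

How do the two bonds at H1 behave relative to each other? Along the path H1-N1 and H1-N9 change together.

And where along the path do the two bonds at H3 stand? B3-H3 is half changed at 44% of the stretch of the path in which the bonds change, and H3-C2 is half changed at 46% of that stretch.

The path has a single stage.

Now look at B3-H3 and H3-C2 once more: at 74% of the stretch of the path in which the bonds change the electronic energy at B3LYP-D3(BJ)/def2-SVP in the gas phase is 5.6 kcal/mol below the complex of the two partners, with H1-N9 at 1.02 Å (bond order 0.86), H3-C2 at 1.13 Å (0.79), H1-N1 at 1.94 Å (0.05), B3-H3 at 1.73 Å (0.13).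

At 74% of that stretch the path is not yet at its end: the energy there lies 10.4 kcal/mol above the minimum at the product end of the path. The step has a reaction energy of -16.0 kcal/mol in electronic energy between the minima at the two ends of the path at B3LYP-D3(BJ)/def2-SVP in the gas phase.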